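The forecaster saw the structures, the bonds that change, the level, the medium and what was asked; it saw no number of the calculation. The reaction as drawn is `Fc1ccc([C:1]#[N+:2][CH2-:6])cc1.CCOC[C:5]#[CH:9]>>CCOC[C:5]1=[CH:9][CH2:6][N:2]=[C:1]1c1ccc(F)cc1`. The step drawn here, read from left to right, is a 1,3-dipolar cycloaddition of a nitrile ylide to an alkyne. Partner A is `[CH2-:6][N+:2]#[C:1]c1ccc(F)cc1`, which bears C1, N2 and C6, and partner B is `[CH:9]#[C:5]COCC`, which bears C5 and C9.

As drawn, C1 carries the fluorophenyl ring and shares a triple bond with N2. N2 bears a formal positive charge, and the methylene end C6 bears a formal negative charge. In the other molecule, C9 is the terminal carbon of the triple bond and holds one hydrogen, while C5 carries the ethoxymethyl group. Two bonds form, C1-C5 and C6-C9. The product holds a five-membered ring with one nitrogen in it. In that ring C1 and N2 share a double bond, C5 and C9 share a double bond, and C6 stands as a methylene group between N2 and C9.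

The forecaster reasoned that this dipole should be very reactive. Its frontier orbitals should lie close to those of an alkyne without an activating group, so the electronic barrier should be low. The forecaster judged that the ethoxymethyl group would donate only weakly through its saturated carbon. The fluorophenyl group was expected to stabilise the dipole a little and to raise the barrier slightly. Because the count would start from separated molecules, the forecaster expected the loss of translational and rotational entropy to add a penalty in free energy.

The forecaster thought that C6 should carry the largest coefficient of the highest occupied orbital of the dipole, which is probably mistaken, as in a nitrile ylide of this kind that coefficient is usually placed on the nitrile carbon, C1. On the forecaster's premise, C6 was expected to attack the terminal carbon C9, and C6-C9 should be the shorter of the two new bonds at the saddle point. The forecaster reasoned that C1-C5 should stay longer there, with a substituted carbon at each of its ends. The ring formation should release a great deal of free energy and the dipole should be reactive, so the forecaster expected an early transition state with both new bonds still long.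

Turning to the calculation, the saddle point has a single imaginary frequency of 343i cm-1, and the path has a single stage. Unless something else is named, barriers are counted from the separated molecules and given in free energy (low modes after Grimme, 1 atm), in the gas phase, at ωB97M-V/def2-TZVP//B3LYP-D3(BJ)/def2-SVP. For the separate molecules, the orbital energies include the HOMO of partner A at -5.5 eV at B3LYP-D3(BJ)/def2-SVP and the LUMO of partner A at -1.6 eV at B3LYP-D3(BJ)/def2-SVP. The alkyne has the HOMO of partner B at -7.3 eV at B3LYP-D3(BJ)/def2-SVP alongside the LUMO of partner B at 0.6 eV at B3LYP-D3(BJ)/def2-SVP. Across the pair, the gap from the HOMO of partner A to the LUMO of partner B at B3LYP-D3(BJ)/def2-SVP, 6.1 eV, is larger than the gap from the HOMO of partner B to the LUMO of partner A at B3LYP-D3(BJ)/def2-SVP, 5.7 eV.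

The step itself has a 21.1 kcal/mol barrier above the separated molecules, in free energy (low modes after Grimme, 1 atm) at ωB97M-V/def2-TZVP//B3LYP-D3(BJ)/def2-SVP in the gas phase. The blind forecast of 22.0 kcal/mol for the barrier in free energy (low modes after Grimme, 1 atm) above the separated molecules at ωB97M-V/def2-TZVP//B3LYP-D3(BJ)/def2-SVP in the gas phase came out 0.9 kcal/mol too high, which counts as a hit. The ring closure carries a reaction energy that comes to -76.5 kcal/mol between the separate, relaxed molecules of the two sides, in free energy (low modes after Grimme, 1 atm) at ωB97M-V/def2-TZVP//B3LYP-D3(BJ)/def2-SVP in the gas phase. Bending each partner into its shape at the saddle point has a price: the electronic distortion energy of partner A at B3LYP-D3(BJ)/def2-SVP in the gas phase, 9.0 kcal/mol, and that of partner B, 8.4 kcal/mol, are about the same. Set against this stands an electronic interaction energy of -15.9 kcal/mol between the two distorted partners at the transition state at B3LYP-D3(BJ)/def2-SVP in the gas phase.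

The two new bonds are next. The optimised structure has C1-C5 at 2.51 Å at the transition state. The forecast of 2.50 Å for C1-C5 came out 0.01 Å too short, which counts as a hit. For the other new bond, the same structure has C6-C9 at 2.43 Å. The forecast of 2.25 Å for C6-C9 came out 0.18 Å too short. C6-C9 at the transition state, 2.43 Å, is shorter than C1-C5, 2.51 Å. The finished ring has C1-C5 at 1.50 Å at the product end of the path and C6-C9 at 1.50 Å.

The motion across the saddle point is shared out as well: C1-C5 makes up 25% of the stretching of the two forming bonds in the imaginary mode, and C6-C9 makes up 75% of the stretching of the two forming bonds in the imaginary mode.

Electron distribution and bonding come last. Charges are IAO charges and bond orders are Wiberg bond orders in the IAO basis, at B3LYP-D3(BJ)/def2-SVP. On the aryl-bearing carbon, the calculation has -0.08 e on C1 at the reactant end of the path and 0.01 e on C1 at the transition state. The methylene end has -0.29 e on C6 at the reactant end of the path and -0.23 e on C6 at the transition state. Between the molecules, partner A has given up 0.09 e of charge at the transition state, and partner B has taken up 0.09 e of charge at the transition state. Within the old frameworks, the saddle point shows a C5-C9 bond order of 2.64 at the transition state and a C6-N2 bond order of 1.48. The new bonds show a C1-C5 bond order of 0.19 and a C6-C9 bond order of 0.22. In terms of progress, C1-C5 stands at 18% of its change in bond order, and C6-C9 stands at 21% of its change in bond order. On average the two forming bonds stand at 20% of their change in bond order. The blind forecast that the transition state would be early holds: the transition state is early.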